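Start with the drawing. Two aldehydes, `[O:4]=[CH:3]C(F)(F)F` and `[O:4]=[CH:3]C1CC1`, each go onto the same bromodiene, `[CH2:5]=[CH:6][C:1](=[CH2:2])Br`. The bromine sits on C1, an inner carbon of the diene, and C2 and C5 are its two methylene ends. The aldehyde carbon is C3 and its oxygen is O4. Two bonds form: C5-C3 and C2-O4. That closes a six-membered ring. C3-O4, C1-C2 and C5-C6 each drop to a single bond, while C6-C1 rises to a double bond. The one change between the two reactions is the group on C3, trifluoromethyl in one and cyclopropyl in the other. That group stands directly on an atom that picks up a new bond.

The forecaster reasoned that C3 would be the decisive atom. The three fluorines should pull density out of the carbonyl and leave C3 eager to accept electrons from C5. The cyclopropyl group would release a little density to the carbonyl, and that aldehyde should behave as an ordinary, rather unreactive one. The forecaster expected the trifluoromethyl member to have the lower barrier and guessed a figure for the gap.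

The level is ωB97M-V/def2-TZVP//B3LYP-D3(BJ)/def2-SVP in the gas phase and the energies are given in electronic energy, unless something else is named; a barrier is counted from the separated molecules. The blind forecast that the trifluoromethyl member would have the lower barrier holds: the barrier in electronic energy above the separated molecules at ωB97M-V/def2-TZVP//B3LYP-D3(BJ)/def2-SVP in the gas phase for the cyclopropyl member, 29.3 kcal/mol, is higher than that for the trifluoromethyl member, 18.7 kcal/mol. As for the size of the gap, the blind forecast of 8.0 kcal/mol for the gap by which the trifluoromethyl member would lie below the other, both barriers taken in electronic energy above the separated molecules at ωB97M-V/def2-TZVP//B3LYP-D3(BJ)/def2-SVP in the gas phase, came out 2.6 kcal/mol too small. With the group on C3 as the one change in the structures, the barrier in electronic energy above the separated molecules at ωB97M-V/def2-TZVP//B3LYP-D3(BJ)/def2-SVP in the gas phase of the trifluoromethyl member lies 10.6 kcal/mol below that of the cyclopropyl member.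

Now look at each transition state. In both members the reacting atoms form a ring of six atoms, endo. By bond order is meant the Wiberg bond order in the IAO basis, by charge the IAO charge, at B3LYP-D3(BJ)/def2-SVP. The group stands on C3. The bond to ask about next is C5-C3, the new bond at that atom. The two members are about the same in the share of its change in bond order that C5-C3 has made, the charge on C5, the charge on C2 and the charge on O4, all at the transition state.

The oxygen O4 is the other end of the aldehyde, and C2-O4 is the second new bond. The share of its change in bond order that C2-O4 has made at the transition state of the trifluoromethyl member, 32%, is smaller than that at the transition state of the cyclopropyl member, 41%. Back on C3, the carbon that carries the group, the charge on C3 at the transition state of the cyclopropyl member, 0.17 e, is more positive than that at the transition state of the trifluoromethyl member, 0.11 e.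

The step ends at the ring products, `FC(F)(F)[C@H]1CC=C(Br)CO1` for the trifluoromethyl member and `BrC1=CC[C@H](C2CC2)OC1` for the cyclopropyl member. The reaction energy in electronic energy between the separate, relaxed molecules of the two sides at ωB97M-V/def2-TZVP//B3LYP-D3(BJ)/def2-SVP in the gas phase for the trifluoromethyl member, -36.5 kcal/mol, is lower than that for the cyclopropyl member, -25.5 kcal/mol. Finally, the barrier in electronic energy above the separated molecules at B3LYP-D3(BJ)/def2-SVP in the gas phase for the cyclopropyl member, 24.4 kcal/mol, is higher than that for the trifluoromethyl member, 12.7 kcal/mol.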